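`C[C:7]#[CH:3].C1CC1[S:8][OH:1]>>C/[CH:7]=[CH:3]/[S@:8](C1CC1)=[O:1]`

`C[C:7]#[CH:3].Clc1cccc([S:8][OH:1])c1>>C/[CH:7]=[CH:3]/[S@:8](c1cccc(Cl)c1)=[O:1]`

As drawn, from left to right, either reaction is a syn addition of a sulfenic acid to an alkyne over five centres, giving the vinyl sulfoxide.

Propyne is the alkyne in both reactions: its methyl group stands on C7, and C7 is joined by a triple bond to the terminal carbon C3, which carries one hydrogen. The other reactant in each case has a sulfur atom, S8, bonded to a hydroxyl oxygen, O1, which carries the hydrogen H1. In both reactions the new bonds C7-H1 and C3-S8 form and O1-H1 breaks, so H1 passes from O1 to C7 and S8 becomes attached to C3. C7-C3, a triple bond in propyne, is a double bond in the product. O1 remains on S8, drawn with a single bond in the acid and a double bond in the product. The one changed group is the substituent on S8, an atom that gains a bond: the cyclopropyl member carries a cyclopropyl group there, the 3-chlorophenyl member a 3-chlorophenyl group. The cyclopropyl group is a saturated ring of three carbons. The 3-chlorophenyl group is a benzene ring with chlorine meta to the point of attachment. Each product is a vinyl sulfoxide in which S8 bears O1, its unchanged ring substituent and C3, with the methyl group and S8 drawn trans across the double bond.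

For either member a barrier is the height above the separated molecules; the barriers are given in electronic energy, in the gas phase; the geometries come from B3LYP-D3(BJ)/def2-SVP for both levels; a gap is called only where it is larger than 1.0 kcal/mol.

At M06-2X/def2-TZVP, the cyclopropyl member has a barrier of 19.2 kcal/mol and the 3-chlorophenyl member one of 18.2 kcal/mol, a gap of 1.0 kcal/mol: too close to call.

The cyclopropyl member comes to a barrier of 19.0 kcal/mol at ωB97M-V/def2-TZVP, the 3-chlorophenyl member to one of 17.1 kcal/mol, a gap of 1.9 kcal/mol with the 3-chlorophenyl member as the lower.

The change from M06-2X/def2-TZVP to ωB97M-V/def2-TZVP moves the cyclopropyl member's barrier by -0.2 kcal/mol and the 3-chlorophenyl member's by -1.1 kcal/mol; with its sign, as the 3-chlorophenyl member's barrier less the cyclopropyl member's, the gap reads -1.0 kcal/mol and then -1.9 kcal/mol: a move of 0.9 kcal/mol.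

Over 279 counted pairs, made of 200 reactions of this class, a single barrier moves by a median of 0.7 kcal/mol, the gap of a pair by a median of 0.2 kcal/mol, signs left aside; eight of ten gaps stay within 0.5 kcal/mol; of the 136 pairs whose gap is called at M06-2X/def2-TZVP, the order at ωB97M-V/def2-TZVP is the same in 125, the reverse in none and too close to call in 11; the count takes in this pair too.

Where a further pair of the class comes in, take the gap at M06-2X/def2-TZVP as the estimate of the gap at ωB97M-V/def2-TZVP, usually to within 0.5 kcal/mol; against a gap's 0.2 kcal/mol, a barrier's own median move is 0.7 kcal/mol: twice as much or more; the 0.5 kcal/mol comes from the spread of the gaps' moves and says nothing of the error of either level.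

The gap of this pair moves by 0.9 kcal/mol, which lies beyond the 0.5 kcal/mol that covers eight cases of ten; and an order that cannot be called at M06-2X/def2-TZVP is called at ωB97M-V/def2-TZVP: the lower barrier is the 3-chlorophenyl member's.

How often such an estimate holds was counted on some computed cases of the class; for further cases it may hold less often.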